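The exam question asks for the reaction `Fc1cccc([NH2+:8][BH3-:1])c1.COC[CH:6]=[O:7]>>Fc1cccc([NH:8][BH2:1])c1.COC[CH2:6][OH:7]` to be followed along its path from the reactant end to the product end, with the place of its transition state and the height of its barrier.

H8-O7 and H1-C6 form; H8-N8 and B1-H1 break. In the partner `Fc1cccc([NH2+:8][BH3-:1])c1`, H1 is bonded to boron B1 and H8 to nitrogen N8, and B1 and N8 are bonded to each other. In the partner `COC[CH:6]=[O:7]`, C6 and O7 are the two atoms of the carbonyl group, joined by a double bond. So H1 goes from B1 to C6, and H8 goes from N8 to O7. As drawn, from left to right, this step is a transfer of two hydrogens from an amine borane to a carbonyl group.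

As drawn, C6-O7 drops to a single bond, and the carbonyl partner becomes `COC[CH2:6][OH:7]`, with the former H1 on C6 and the former H8 on O7. The other product is `[BH2:1][NH:8]c1cccc(F)c1`, in which N8 keeps one hydrogen and B1 keeps two. The reactant on the left carries a formal positive charge on N8 and a formal negative charge on B1; the product as drawn carries no formal charge on either atom. The fluorine on the six-membered ring and the methoxymethyl group on C6 take part in none of these bond changes, and the fluorine stands meta to N8 on both sides of the reaction.

For what comes next, unless something else is named, barriers are counted from the complex of the two partners and given in electronic energy, in the gas phase, at B3LYP-D3(BJ)/def2-SVP. By bond order is meant the Wiberg bond order in the IAO basis.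

Take the two travelling atoms, H1 and H8, each with its old and its new partner. Once 25% of the stretch of the path in which the bonds change lies behind, the electronic energy at B3LYP-D3(BJ)/def2-SVP in the gas phase has come to 7.3 kcal/mol above the complex of the two partners; H8-O7 measures 1.55 Å (bond order 0.16), H1-C6 measures 1.69 Å (0.18), H8-N8 measures 1.06 Å (0.72), B1-H1 measures 1.26 Å (0.76).

Where on the path does the transition state lie? The transition state comes at 38% of the stretch of the path in which the bonds change. How high does it stand? The climb comes out as an 8.6 kcal/mol barrier at B3LYP-D3(BJ)/def2-SVP in the gas phase, in electronic energy, above the complex of the two partners, and right beside it stands a 13.2 kcal/mol barrier at ωB97M-V/def2-TZVP//B3LYP-D3(BJ)/def2-SVP in the gas phase, in electronic energy, above the complex of the two partners. How far have the four forming and breaking bonds come at that point? At the transition state the four forming and breaking bonds stand, on average, at 34% of their change in bond order; under 40% counts as early and over 60% as late, so it is early; the per cent of the stretch measures something else, the place on the way.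

Past the transition state, the atoms to look at are again H1 and H8, with C6 and O7 on one side and B1 and N8 on the other. Once 75% of the stretch of the path in which the bonds change lies behind, the electronic energy at B3LYP-D3(BJ)/def2-SVP in the gas phase has come to 12.5 kcal/mol below the complex of the two partners; H8-O7 measures 0.98 Å (bond order 0.78), H1-C6 measures 1.11 Å (0.83), H8-N8 measures 1.77 Å (0.09), B1-H1 measures 1.73 Å (0.11). From the point at 75% of that stretch the energy has 12.4 kcal/mol yet to fall to the minimum at the product end of the path. The calculation gives a -24.9 kcal/mol reaction energy at B3LYP-D3(BJ)/def2-SVP in the gas phase, in electronic energy, between the minima at the two ends of the path.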